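Notes to self on the fragmentation of `C[C@H]1N[C@H]1CC=O`, labelled `O=[CH:2][CH2:3][C@@H:7]1N[C@@H:5]1[CH3:9]`. Start with what the drawing shows. The molecule is a three-membered ring made of nitrogen, C5 and C7. C5 carries the methyl group C9, and H9 is one of the methyl hydrogens. C7 carries the methylene C3, and C3 is bonded to the aldehyde carbon C2. The products are `C=CNC=C` and `C=O`.

Bookkeeping of the bonds. C9-H9 breaks, C5-C7 breaks and C3-C2 breaks. C2-H9 forms. C9-C5 rises to a double bond and C7-C3 rises to a double bond. Going round through H9, C9, C5, C7, C3 and C2, the reacting atoms form a ring of six atoms at the transition state. The nitrogen stays bonded to C5 and C7 throughout and ends up between the two vinyl groups.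

What one would expect from the structures alone, as a forecaster argued it. The forecaster reasoned that the methyl hydrogen would be costly to remove, since nothing next to it helps. It reasoned that the aldehyde carbon should take up a hydrogen readily and that opening the small ring should pay energy back. The forecaster concluded that these effects would balance to a barrier that should still be passable. On the sequence, the forecaster expected the ring bond to stretch at the outset, so that the bond from the neighbouring methyl carbon to its hydrogen would be weakened. It thus expected C9-H9 to change before C2-H9. The forecaster pictured the saddle point as central in geometry. It also thought that ring opening and hydrogen transfer would look like two stages over one saddle.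

Now the calculation. Conventions: what follows is electronic energy at B3LYP-D3(BJ)/def2-SVP in the gas phase wherever nothing else is named, with each barrier counted from the minimum at the reactant end of the path. Also, bond orders are Wiberg bond orders in the IAO basis and charges are IAO charges.

Walking the path from the reactant end, the thing to watch is H9 between its two carbons, alongside the two carbon-carbon bonds that have to go. Close to the top, at 52% of the stretch of the path in which the bonds change the electronic energy at B3LYP-D3(BJ)/def2-SVP in the gas phase is 72.3 kcal/mol above the minimum at the reactant end of the path, with C2-H9 at 1.32 Å (bond order 0.48), C9-H9 at 1.39 Å (0.43), C5-C7 at 1.94 Å (0.45), C3-C2 at 1.99 Å (0.47). Where does the saddle point itself lie? The transition state comes at 53% of the stretch of the path in which the bonds change. On its position, the blind forecast that the transition state would be central holds: judged by how far the bond changes have come, the transition state is central.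

How high is it? The top of the path corresponds to a barrier of 72.4 kcal/mol in electronic energy above the minimum at the reactant end of the path at B3LYP-D3(BJ)/def2-SVP in the gas phase. The single-point check on the same geometry comes out as a barrier of 81.1 kcal/mol in electronic energy above the minimum at the reactant end of the path at ωB97M-V/def2-TZVP//B3LYP-D3(BJ)/def2-SVP in the gas phase. For the height, the blind forecast of 47.0 kcal/mol for the barrier in electronic energy above the minimum at the reactant end of the path at B3LYP-D3(BJ)/def2-SVP in the gas phase came out 25.4 kcal/mol too low.

Next question: do the bonds move one by one? For the aldehyde carbon, which gives up one partner and takes on another, along the path C3-C2 and C2-H9 change together. For the hydrogen itself, at the transition state, C9-H9 and C2-H9 are about equally far along. Regarding the sequence of the two bonds to H9, the blind forecast that C9-H9 would change before C2-H9 along the path stays open: the calculation does not settle it. The forecast that the path would run in two stages does not hold: the path has a single stage.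

Finally the product end, where the look is at how far apart the two fragments stand and at the H9 bond in the formaldehyde: at 99% of the stretch of the path in which the bonds change the electronic energy at B3LYP-D3(BJ)/def2-SVP in the gas phase is 48.0 kcal/mol above the minimum at the reactant end of the path, with C2-H9 at 1.11 Å (bond order 0.87), C9-H9 at 1.91 Å (0.05), C5-C7 at 2.20 Å (0.05), C3-C2 at 2.39 Å (0.08).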